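What, among the things we can read from a transition state, moves along with the barrier when one group on one carbon changes?

Let us put the reaction on the board in its trifluoromethyl form: `FC(F)(F)[C:6]#[N+:2][O-:5].FC(F)(F)Oc1ccc([C:8]#[N:1])cc1>>FC(F)(F)Oc1ccc(-[c:8]2[o:5][n:2][c:6](C(F)(F)F)[n:1]2)cc1`. On the left stand two molecules. One is `[O-:5][N+:2]#[C:6]C(F)(F)F`, a chain of C6, N2 and O5, with a triple bond between C6 and N2 and formal charges on N2 and O5. The other is `[N:1]#[C:8]c1ccc(OC(F)(F)F)cc1`, a benzene ring with a cyano group, in which C8 is triple-bonded to N1, and a trifluoromethoxy group on the ring carbon opposite. On the right stands one new ring with the benzene ring on C8. Two bonds form, C6-N1 and O5-C8. At the transition state the reacting atoms C6, N2, O5, C8 and N1 form a ring of five atoms. The bonds N2-O5, C6-N2 and N1-C8 all remain in the product, and none of the three breaks. Every member of the series shares this, and every member uses the same cyano compound.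

What differs is the group on C6. In the member we have drawn, that group is trifluoromethyl. The other three start from `[CH:6]#[N+:2][O-:5]`, with hydrogen, from `C[C:6]#[N+:2][O-:5]`, with methyl, and from `C=C[C:6]#[N+:2][O-:5]`, with vinyl. C6 is one of the reacting atoms. The group is joined straight to it and lies outside the ring of five atoms. In the product it stands on the ring carbon between N1 and N2. O5 and C8 carry the same neighbours as drawn in all four members.

How do we sort the members as drawn? Ring size gives no division, since all four close the same ring through the same atoms. The atom joined to C6 does give one. In the hydrogen member that atom is hydrogen, and in the other three it is carbon. Among those three, the carbon of the methyl group bears three hydrogens, the carbon of the trifluoromethyl group bears three fluorines, and the carbon of the vinyl group has a double bond to a methylene end.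

Two questions are now open. How high is the climb in each member, and what changes alongside it? Before any energy goes on the board: barriers are counted from the separated molecules; unless something else is named they are given in electronic energy, in the gas phase, at ωB97M-V/def2-TZVP//B3LYP-D3(BJ)/def2-SVP. Setting trifluoromethyl beside hydrogen, the barrier in electronic energy above the separated molecules at ωB97M-V/def2-TZVP//B3LYP-D3(BJ)/def2-SVP in the gas phase for the trifluoromethyl member, 13.3 kcal/mol, is lower than that for the hydrogen member, 15.5 kcal/mol. The remaining two members make a second pair: the barrier in electronic energy above the separated molecules at ωB97M-V/def2-TZVP//B3LYP-D3(BJ)/def2-SVP in the gas phase for the methyl member, 12.5 kcal/mol, and that for the vinyl member, 12.0 kcal/mol, are about the same. Over all four, we have a range of 3.5 kcal/mol between the lowest and the highest value of the barrier in electronic energy above the separated molecules at ωB97M-V/def2-TZVP//B3LYP-D3(BJ)/def2-SVP in the gas phase in the series.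

What about the far side of the reaction, the product ring? For trifluoromethyl, the calculation arrives at a reaction energy for the trifluoromethyl member of -65.3 kcal/mol in electronic energy between the separate, relaxed molecules of the two sides at ωB97M-V/def2-TZVP//B3LYP-D3(BJ)/def2-SVP in the gas phase. With hydrogen on C6 there is a reaction energy for the hydrogen member of -60.8 kcal/mol in electronic energy between the separate, relaxed molecules of the two sides at ωB97M-V/def2-TZVP//B3LYP-D3(BJ)/def2-SVP in the gas phase. The methyl case has a reaction energy for the methyl member of -61.7 kcal/mol in electronic energy between the separate, relaxed molecules of the two sides at ωB97M-V/def2-TZVP//B3LYP-D3(BJ)/def2-SVP in the gas phase. The vinyl case has a reaction energy for the vinyl member of -62.2 kcal/mol in electronic energy between the separate, relaxed molecules of the two sides at ωB97M-V/def2-TZVP//B3LYP-D3(BJ)/def2-SVP in the gas phase. Does the reaction energy go along with the barrier here?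

Among the four members, in two of the three pairs that differ in both, the lower barrier in electronic energy above the separated molecules at ωB97M-V/def2-TZVP//B3LYP-D3(BJ)/def2-SVP in the gas phase goes with the lower reaction energy between the separate, relaxed molecules of the two sides, in the other one with the higher: the two do not go one way together; in one further pair the barrier differs though the reaction energy does not.

Now to the structure of the saddle point itself. For what comes next, by bond order is meant the Wiberg bond order in the IAO basis, by charge the IAO charge, at B3LYP-D3(BJ)/def2-SVP. Where on the path does the saddle point stand? The transition state is early in all four members. How far have the two new bonds come? In the calculation, the two forming bonds have made 21% of their change in bond order on average at the transition state of the trifluoromethyl member, and the two forming bonds have made 22% of their change in bond order on average at the transition state of the hydrogen member. Turning to methyl and vinyl, the two forming bonds have made 22% of their change in bond order on average at the transition state of the methyl member, and the two forming bonds have made 22% of their change in bond order on average at the transition state of the vinyl member.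

How evenly do the two new bonds grow? We write a synchronicity of 0.64 at the transition state of the trifluoromethyl member beside a synchronicity of 0.75 at the transition state of the hydrogen member. Under them go a synchronicity of 0.85 at the transition state of the methyl member and a synchronicity of 0.80 at the transition state of the vinyl member.

Now we take a distance, the gap between O5 and C8. In rising order of the length of O5-C8 at the transition state: the methyl member, 2.25 Å; the vinyl member, 2.29 Å; the hydrogen member, 2.37 Å; the trifluoromethyl member, 2.54 Å. Does this distance at the transition state go along with the barrier?

Among the four members, in three of the four pairs that differ in both, the lower barrier in electronic energy above the separated molecules at ωB97M-V/def2-TZVP//B3LYP-D3(BJ)/def2-SVP in the gas phase goes with the shorter O5-C8 distance at the transition state, in the other one with the longer.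

Our last quantity is the charge on the very atom that bears the varied group. In rising order of the charge on C6 at the transition state: the hydrogen member, -0.05 e; the trifluoromethyl member, 0.04 e; the methyl member, 0.13 e, and the vinyl member, 0.13 e, about the same. Does the charge on C6 go along with the barrier?

Among the four members, in every pair that differs in both, the lower barrier in electronic energy above the separated molecules at ωB97M-V/def2-TZVP//B3LYP-D3(BJ)/def2-SVP in the gas phase goes with the more positive charge on C6 at the transition state.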